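What can be read off the drawing before any number is asked for? The reactant `CS[C:5](=[S:1])[O:9][CH2:7][CH:2]1CCCC1` carries a thiocarbonyl carbon C5 that is bonded to S1, to a methylthio group and to O9. O9 is joined to the methylene carbon C7. C7 hangs on C2, a carbon of a five-membered carbocycle, and C2 bears the hydrogen H2. The products are `CS[C:5]([SH:1])=[O:9]` and `C1CC[C:2](=[CH2:7])C1`. Three changes are plain from the drawing: H2-S1 forms, H2-C2 breaks, C7-O9 breaks. Beside them, C2-C7 rises to a double bond, O9-C5 rises to a double bond, and C5-S1 drops to a single bond. The reacting atoms make a ring of six atoms at the transition state.

What would one expect from the structures alone? The forecaster pictured a cyclic elimination that would pass through a single transition state with no intermediate, so the path should run in one stage. The forecaster reasoned that cation build-up at the primary carbon C7 would be disfavoured, and it reasoned that this should push the transition state to a central position. For the height, the forecaster thought that eliminations of this type would have a characteristic range of barriers, and it expected a primary substrate to lie toward the upper side of that range. On the hydrogen, the forecaster judged the two events at H2 to be coupled, but it expected H2-C2 to break slightly ahead of the formation of H2-S1.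

Before any of this can be tested, what do the numbers mean? On the energies, the level is B3LYP-D3(BJ)/def2-SVP in the gas phase and the energies are given in electronic energy, unless something else is named; a barrier is counted from the minimum at the reactant end of the path. As for how far a bond has come, the bond orders are of Wiberg's kind, in the IAO basis.

Where do the atoms of the six-membered ring stand in the opening part of the stretch? The things to watch are the distance from H2 to S1 and the link from C7 to O9: at 25% of the stretch of the path in which the bonds change the electronic energy at B3LYP-D3(BJ)/def2-SVP in the gas phase is 22.3 kcal/mol above the minimum at the reactant end of the path, with H2-S1 at 2.05 Å (bond order 0.08), H2-C2 at 1.09 Å (0.84), C7-O9 at 1.51 Å (0.85).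

The next place to look is the top of the profile, with the same three bonds in view. There, at 69% of that stretch the energy is 37.6 kcal/mol, with H2-S1 at 1.82 Å (bond order 0.30), H2-C2 at 1.22 Å (0.58), C7-O9 at 2.03 Å (0.35).

How high is that top, then? For the path's own level the calculation finds a barrier of 37.6 kcal/mol in electronic energy above the minimum at the reactant end of the path at B3LYP-D3(BJ)/def2-SVP in the gas phase. A second level on the same geometry yields a barrier of 43.4 kcal/mol in electronic energy above the minimum at the reactant end of the path at ωB97M-V/def2-TZVP//B3LYP-D3(BJ)/def2-SVP in the gas phase. On the height, the blind forecast of 35.0 kcal/mol for the barrier in electronic energy above the minimum at the reactant end of the path at B3LYP-D3(BJ)/def2-SVP in the gas phase was 2.6 kcal/mol too low.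

Does the profile show anything besides one climb and one descent? The blind forecast that the path would run in one stage holds: the path runs in one stage.

Where along the bond changes does the saddle point lie? Concerning its position, the forecast that the transition state would be central holds: judged by how far the bond changes have come, the transition state is central.

What remains is the hydrogen, which has to leave C2 and arrive at S1. In the computed path H2-C2 is half changed at 75% of the stretch of the path in which the bonds change, and H2-S1 is half changed at 76% of that stretch. Now the sequence: the blind forecast that H2-C2 would change before H2-S1 along the path does not hold: along the path H2-C2 and H2-S1 change together.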